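At the reactant end of the path stand the two partners of the reaction `[CH:7]#[N+:2][NH-:6].CC(=O)OC[C:5]1=[CH:4]CCC1>>CC(=O)OC[C@@:5]12CCC[C@@H:4]1[CH:7]=[N:2][NH:6]2`. The step drawn here, read from left to right, is a 1,3-dipolar cycloaddition of a nitrile imine to an alkene. One partner, `[CH:7]#[N+:2][NH-:6]`, is a chain of three atoms. Its carbon C7 carries one hydrogen and is joined by a triple bond to N2, which bears a formal positive charge. N2 is joined by a single bond to N6, which carries one hydrogen and bears a formal negative charge. The other partner, `CC(=O)OC[C:5]1=[CH:4]CCC1`, is built on a ring of five carbon atoms that holds one double bond. That double bond joins C5 and C4. C4 carries one hydrogen, and C5 carries a methylene group that links the ring to the oxygen of an ester group.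

Two bonds must form: C7-C4 and N6-C5. Each joins an end of the three-atom chain to a carbon of the double bond, so a new ring closes through N2. The product `CC(=O)OC[C@@:5]12CCC[C@@H:4]1[CH:7]=[N:2][NH:6]2` accordingly holds two five-membered rings that share one carbon-carbon bond. That shared bond is C4-C5, which drops to a single bond. C7-N2 drops to a double bond, and the formal charges on N2 and N6 are absent from the drawn product.

Here the level is B3LYP-D3(BJ)/def2-SVP in the gas phase, energies are told in electronic energy and a barrier is measured from the complex of the two partners, save where something else is named. The bond orders are of Wiberg's kind, in the IAO basis and the charges are IAO charges. The pairs of atoms to look at are C7 with C4 and N6 with C5: 1% into the stretch of the path in which the bonds change, the electronic energy at B3LYP-D3(BJ)/def2-SVP in the gas phase stands at 6.4 kcal/mol above the complex of the two partners; C7-C4 is 2.68 Å long (bond order 0.06), N6-C5 is 2.70 Å long (0.05).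

Where does the transition state lie? The transition state comes at 31% of the stretch of the path in which the bonds change. How high is the barrier? The computed climb comes out as a barrier of 12.0 kcal/mol in electronic energy above the complex of the two partners at B3LYP-D3(BJ)/def2-SVP in the gas phase, and beside it stands a barrier of 14.2 kcal/mol in electronic energy above the complex of the two partners at ωB97M-V/def2-TZVP//B3LYP-D3(BJ)/def2-SVP in the gas phase. How far has the change in bond order gone at the saddle point? At the transition state the two forming bonds stand, on average, at 25% of their change in bond order; under 40% counts as early and over 60% as late, so it is early; the per cent of the stretch measures something else, the place on the way. The path has a single stage.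

The same pairs of atoms, C7 with C4 and N6 with C5, are the ones to look at once more: 99% into the stretch of the path in which the bonds change, the electronic energy at B3LYP-D3(BJ)/def2-SVP in the gas phase stands at 46.5 kcal/mol below the complex of the two partners; C7-C4 is 1.55 Å long (bond order 0.98), N6-C5 is 1.68 Å long (0.88). At 99% of that stretch the path is not yet at its end: the energy there lies 9.9 kcal/mol above the minimum at the product end of the path. The calculation gives a -56.4 kcal/mol reaction energy in electronic energy between the minima at the two ends of the path at B3LYP-D3(BJ)/def2-SVP in the gas phase.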